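Start with the bonds, as always. Between the diene `COC/[CH:5]=[CH:6]/[CH:7]=[CH2:1]` and the nitroalkene `O=[N+]([O-])[CH:8]=[CH2:4]`, C1-C4 forms and C5-C8 forms. Inside the diene, C1-C7 drops to a single bond, C6-C5 drops to a single bond, and C7-C6 rises to a double bond. In the nitroalkene, C4-C8 drops to a single bond. What comes out? The cyclohexene `COC[C@@H:5]1[CH:6]=[CH:7][CH2:1][CH2:4][C@H:8]1[N+](=O)[O-]`, in which C5 carries the methoxymethyl group and its neighbour C8 carries the nitro group. At the saddle point the reacting atoms form a ring of six atoms, and the approach is exo.

Where do the geometries come from? The saddle point and the minima on both sides were optimised at B3LYP-D3(BJ)/def2-SVP in the gas phase. Each further level is a single point on those structures.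

Now you need a convention for the energies: barriers are counted from the separated molecules; unless something else is named they are given in electronic energy, in the gas phase, at B3LYP-D3(BJ)/def2-SVP.

Here is what is open. How high is the barrier of this step, and by how much does the number differ when you hand the same structures to another level?

Take the shifts one level at a time. You begin with the level that shares the basis set of the optimisation: set against B3LYP-D3(BJ)/def2-SVP, B3LYP/def2-SVP//B3LYP-D3(BJ)/def2-SVP raises the barrier, counted from the separated molecules, by 9.7 kcal/mol, both in electronic energy in the gas phase. Next in line, set against B3LYP-D3(BJ)/def2-SVP, PBE0-D3(BJ)/def2-TZVP//B3LYP-D3(BJ)/def2-SVP raises the barrier, counted from the separated molecules, by 2.1 kcal/mol, both in electronic energy in the gas phase. For the remaining level, set against B3LYP-D3(BJ)/def2-SVP, ωB97M-V/def2-TZVP//B3LYP-D3(BJ)/def2-SVP raises the barrier, counted from the separated molecules, by 8.5 kcal/mol, both in electronic energy in the gas phase.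

And the barriers themselves? At the geometry's own level the calculation finds a barrier in electronic energy above the separated molecules at B3LYP-D3(BJ)/def2-SVP in the gas phase that comes to 4.0 kcal/mol. The single points then yield, in the same order, a barrier in electronic energy above the separated molecules at B3LYP/def2-SVP//B3LYP-D3(BJ)/def2-SVP in the gas phase that comes to 13.7 kcal/mol. After it you have a barrier in electronic energy above the separated molecules at PBE0-D3(BJ)/def2-TZVP//B3LYP-D3(BJ)/def2-SVP in the gas phase that comes to 6.1 kcal/mol. The list of barriers closes with a barrier in electronic energy above the separated molecules at ωB97M-V/def2-TZVP//B3LYP-D3(BJ)/def2-SVP in the gas phase that comes to 12.5 kcal/mol.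

What about the energy of the whole step, from the two reactants to the cyclohexene? The optimisation level has a -50.7 kcal/mol reaction energy in electronic energy between the separate, relaxed molecules of the two sides at B3LYP-D3(BJ)/def2-SVP in the gas phase. Then comes a -41.1 kcal/mol reaction energy in electronic energy between the separate, relaxed molecules of the two sides at B3LYP/def2-SVP//B3LYP-D3(BJ)/def2-SVP in the gas phase. The computed value that stands next is a -53.1 kcal/mol reaction energy in electronic energy between the separate, relaxed molecules of the two sides at PBE0-D3(BJ)/def2-TZVP//B3LYP-D3(BJ)/def2-SVP in the gas phase. Your final entry is a -51.2 kcal/mol reaction energy in electronic energy between the separate, relaxed molecules of the two sides at ωB97M-V/def2-TZVP//B3LYP-D3(BJ)/def2-SVP in the gas phase.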